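When the azide `N#CC[N:3]=[N+:6]=[N-:7]` meets the alkyne `[CH:9]#[C:5]c1cccc([N+](=O)[O-])c1`, which bonds can form, where do the two resulting paths stand at their transition states, and how high is the barrier on each?

The two paths have their starting molecules and their reacting atoms in common. The azide is a chain of three nitrogens: N3 carries the cyanomethyl group, N6 stands in the middle, and N7 is the terminal nitrogen. The alkyne has two triply bonded carbons: C5 carries the benzene ring with its nitro group, and C9 carries a hydrogen. On either path two new bonds form, N3 and N7 each bond to one alkyne carbon, and N6 stays bonded to both of them. Each product holds a five-membered ring of three nitrogens and two carbons, with the cyanomethyl group on a ring nitrogen and the benzene ring on a ring carbon.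

The paths part ways in orientation, that is, in which nitrogen meets which carbon. One path, with the substituted carbon at the terminal nitrogen, is drawn `N#CC[N:3]=[N+:6]=[N-:7].O=[N+]([O-])c1cccc([C:5]#[CH:9])c1>>N#CC[n:3]1[n:6][n:7][c:5](-c2cccc([N+](=O)[O-])c2)[cH:9]1`. Here N3-C9 forms as a new bond, and N7-C5 forms as a new bond. In this product the carbon bearing the benzene ring is bonded to N7. The rival path, with the substituted carbon at the substituted nitrogen, is drawn `N#CC[N:3]=[N+:6]=[N-:7].O=[N+]([O-])c1cccc([C:5]#[CH:9])c1>>N#CC[n:3]1[n:6][n:7][cH:9][c:5]1-c1cccc([N+](=O)[O-])c1`. Here N3-C5 and N7-C9 are the new bonds. In this product the carbon bearing the benzene ring is bonded to N3, the nitrogen with the cyanomethyl group.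

Bond orders are Wiberg bond orders in the IAO basis and charges are IAO charges, at B3LYP-D3(BJ)/def2-SVP. Several things stay open. How long are the forming bonds at each transition state, and how far have they come? How high is each barrier, and how wide is the gap between them? Where do the charges stand at the two saddle points? What reaction energy does each path have?

Start with the geometry at the two saddle points. N3-C9 at the transition state of the substituted carbon at terminal nitrogen path, 2.16 Å, is shorter than N7-C5, 2.26 Å. Turning to the rival orientation, N3-C5 at the transition state of the substituted carbon at substituted nitrogen path, 2.28 Å, is longer than N7-C9, 2.07 Å.

These two geometries lead to the energy question. Unless something else is named, barriers are counted from the separated molecules and given in electronic energy, in the gas phase, at ωB97M-V/def2-TZVP//B3LYP-D3(BJ)/def2-SVP. Each path comes to its own barrier, and the barrier in electronic energy above the separated molecules at ωB97M-V/def2-TZVP//B3LYP-D3(BJ)/def2-SVP in the gas phase on the substituted carbon at terminal nitrogen path, 19.3 kcal/mol, and that on the substituted carbon at substituted nitrogen path, 18.9 kcal/mol, are about the same. How wide is the gap? The barrier in electronic energy above the separated molecules at ωB97M-V/def2-TZVP//B3LYP-D3(BJ)/def2-SVP in the gas phase of the substituted carbon at substituted nitrogen path and that of the substituted carbon at terminal nitrogen path lie 0.4 kcal/mol apart, which counts as about the same. What verdict can stand between the two orientations? The substituted carbon at substituted nitrogen path and the substituted carbon at terminal nitrogen path lie too close to name a winner.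

What then sets the two transition states apart? Their position on the path is one matter: the transition state is early in both paths. The progress of the two new bonds is another: at the transition state of the substituted carbon at terminal nitrogen path, N3-C9 and N7-C5 are about equally far along.

The charges at the saddle points are the next matter. At the terminal nitrogen, the charge on N7 at the transition state of the substituted carbon at terminal nitrogen path, -0.13 e, and that at the transition state of the substituted carbon at substituted nitrogen path, -0.14 e, are about the same. The nitrogen with the cyanomethyl group appears as N3 with a charge of -0.20 e at the transition state of the substituted carbon at terminal nitrogen path and as N3 with a charge of -0.22 e at the transition state of the substituted carbon at substituted nitrogen path. The carbon bearing the benzene ring appears as C5 with a charge of -0.05 e at the transition state of the substituted carbon at terminal nitrogen path and as C5 with a charge of 0.00 e at the transition state of the substituted carbon at substituted nitrogen path. The carbon bearing the hydrogen appears as C9 with a charge of -0.17 e at the transition state of the substituted carbon at terminal nitrogen path and as C9 with a charge of -0.20 e at the transition state of the substituted carbon at substituted nitrogen path.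

The two products remain to be set side by side: the reaction energy in electronic energy between the separate, relaxed molecules of the two sides at ωB97M-V/def2-TZVP//B3LYP-D3(BJ)/def2-SVP in the gas phase on the substituted carbon at terminal nitrogen path, -74.8 kcal/mol, is lower than that on the substituted carbon at substituted nitrogen path, -72.5 kcal/mol. The level of the geometries gives its own pair of barriers: the barrier in electronic energy above the separated molecules at B3LYP-D3(BJ)/def2-SVP in the gas phase on the substituted carbon at terminal nitrogen path, 13.8 kcal/mol, is higher than that on the substituted carbon at substituted nitrogen path, 12.6 kcal/mol.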